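`CC(C)[N:8]=[N+:3]=[N-:9].C[C:7](C)=[CH:2]CC#N`

Look first at what sits on the reacting atoms. In the azide, N8 carries an isopropyl group, N3 stands in the middle of the nitrogen chain, and N9 is the terminal nitrogen. In the alkene, C7 carries two methyl groups, while C2 carries one hydrogen and a cyanomethyl chain. Here is the step as drawn: `CC(C)[N:8]=[N+:3]=[N-:9].C[C:7](C)=[CH:2]CC#N>>CC(C)[N:8]1[N:3]=[N:9][C:7](C)(C)[C@H:2]1CC#N`. As drawn, from left to right, this step is a 1,3-dipolar cycloaddition of an azide to an alkene.

Which bonds must change? Two bonds form: N8-C2 and N9-C7. C2-C7 drops to a single bond, and N8-N3 drops to a single bond. The product holds a five-membered ring.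

What might you foresee from these structures alone? The forecaster reasoned that neither partner was activated. It expected the trisubstitution of the alkene to raise the barrier somewhat. For the energy of the whole step, the forecaster thought that two new sigma bonds in exchange for two pi bonds should release energy. It expected the loss of the azide's stabilisation and the fully substituted ring carbon to temper that release.

Now for the energies: unless the sentence names something else, read every energy as electronic energy at ωB97M-V/def2-TZVP on geometries from B3LYP-D3(BJ)/def2-SVP in the gas phase and every barrier as measured from the separated molecules. What does the climb come to? The calculation finds a 21.8 kcal/mol barrier above the separated molecules, in electronic energy at ωB97M-V/def2-TZVP//B3LYP-D3(BJ)/def2-SVP in the gas phase. On the height of this climb, the blind forecast of 25.0 kcal/mol for the barrier in electronic energy above the separated molecules at ωB97M-V/def2-TZVP//B3LYP-D3(BJ)/def2-SVP in the gas phase came out 3.2 kcal/mol too high.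

But where do you start counting? Two molecules can first meet in a complex, and that gives you a second zero. Counted from there, the same saddle point stands at a 29.2 kcal/mol barrier above the complex of the two partners, in electronic energy at ωB97M-V/def2-TZVP//B3LYP-D3(BJ)/def2-SVP in the gas phase. How far apart do the two zeros lie? Counted from the complex of the two partners the barrier in electronic energy at B3LYP-D3(BJ)/def2-SVP in the gas phase is 9.6 kcal/mol higher than counted from the separated molecules. Keep basis-set superposition in mind: with a double-zeta basis, partners that sit close use each other's basis functions, so the complex and the saddle point both come out a few kcal/mol too low relative to the separated molecules.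

Now keep the geometries and change the method. What does each method give? With the saddle point and the minima on both sides kept as optimised at B3LYP-D3(BJ)/def2-SVP, the barrier in electronic energy above the separated molecules in the gas phase comes to 14.4 kcal/mol at B3LYP-D3(BJ)/def2-SVP, 20.5 kcal/mol at M06-2X/6-311+G(d,p), 21.1 kcal/mol at ωB97X-D/6-311+G(d,p) and 21.8 kcal/mol at ωB97M-V/def2-TZVP. Take the shifts one at a time. With B3LYP-D3(BJ)/def2-SVP as the reference, M06-2X/6-311+G(d,p)//B3LYP-D3(BJ)/def2-SVP gives a barrier, counted from the separated molecules, that is 6.1 kcal/mol higher, in electronic energy in the gas phase. With B3LYP-D3(BJ)/def2-SVP as the reference, ωB97X-D/6-311+G(d,p)//B3LYP-D3(BJ)/def2-SVP gives a barrier, counted from the separated molecules, that is 6.7 kcal/mol higher, in electronic energy in the gas phase.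

Where does the step lead? The path closes with a reaction energy of -23.6 kcal/mol between the minima at the two ends of the path, in electronic energy at ωB97M-V/def2-TZVP//B3LYP-D3(BJ)/def2-SVP in the gas phase. The method of the geometries has a reaction energy of -18.1 kcal/mol between the minima at the two ends of the path, in electronic energy at B3LYP-D3(BJ)/def2-SVP in the gas phase. The separate molecules show a reaction energy of -32.1 kcal/mol between the separate, relaxed molecules of the two sides, in electronic energy at ωB97M-V/def2-TZVP//B3LYP-D3(BJ)/def2-SVP in the gas phase. The blind forecast of -22.0 kcal/mol for the reaction energy in electronic energy between the separate, relaxed molecules of the two sides at ωB97M-V/def2-TZVP//B3LYP-D3(BJ)/def2-SVP in the gas phase came out 10.1 kcal/mol too high.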